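The case is the insertion of an alkene into a small lactam, `C[CH:6]=[CH2:7].C=[C:3]1N(C)[C:2]1=O>>C=[C:3]1N(C)[C:2](=O)[CH2:7][CH:6]1C`. In `C=[C:3]1[C:2](=O)N1C` a ring of three atoms holds the nitrogen, which bears a methyl group, the carbonyl carbon C2 and the carbon C3, which carries an exocyclic methylene group. In propene, `[CH2:7]=[CH:6]C`, C6 bears the methyl group and C7 is the unsubstituted methylene end. As drawn, C6-C3 forms, C7-C2 forms and C2-C3 breaks, while C6-C7 drops to a single bond. The product `C=[C:3]1[CH:6](C)[CH2:7][C:2](=O)N1C` is a ring of five atoms in which the nitrogen still sits between C2 and C3, and the exocyclic methylene group is kept.

From the structures alone, the forecaster reasoned that the ring bond between C2 and C3 should be cheap to open, since relief of the small ring and delocalisation onto nitrogen and oxygen would compensate. It therefore expected C2-C3 to lengthen ahead of any bonding to the alkene, and it expected C6-C3 to follow only once charge separation had developed in the opened fragment. The forecaster pictured a single transition state but a path that would run in two distinct phases, opening and then addition. The forecaster judged that the transition state should lie midway, because the opened species would have to be formed before bonding to an unactivated alkene could pay. For the barrier, the forecaster argued that ring opening would help, while charge separation without a surrounding medium and a weak alkene partner would count against it.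

Before any value is quoted, two conventions need stating. For the energies, the level is B3LYP-D3(BJ)/def2-SVP in the gas phase and the energies are given in electronic energy, unless something else is named; a barrier is counted from the complex of the two partners. For the bonding descriptors, bond orders are Wiberg bond orders in the IAO basis and charges are IAO charges.

The path is best entered at the reactant end, where the question is how the two alkene carbons stand relative to C2 and C3 and what the ring bond looks like. In the calculation, 3% into the stretch of the path in which the bonds change, the electronic energy at B3LYP-D3(BJ)/def2-SVP in the gas phase stands at 28.9 kcal/mol above the complex of the two partners; C6-C3 is 2.62 Å long (bond order 0.01), C7-C2 is 2.16 Å long (0.17), C2-C3 is 1.43 Å long (0.95).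

Where the summit lies comes next: the transition state comes at 31% of the stretch of the path in which the bonds change. The optimised saddle point corresponds to a 44.5 kcal/mol barrier in electronic energy above the complex of the two partners at B3LYP-D3(BJ)/def2-SVP in the gas phase. A single-point refinement on the same geometry gives a 43.7 kcal/mol barrier in electronic energy above the complex of the two partners at ωB97M-V/def2-TZVP//B3LYP-D3(BJ)/def2-SVP in the gas phase. On the height of the summit, the blind forecast of 26.0 kcal/mol for the barrier in electronic energy above the complex of the two partners at B3LYP-D3(BJ)/def2-SVP in the gas phase lies 18.5 kcal/mol under the calculated value. As to its location, the blind forecast that the transition state would be central does not hold: judged by how far the bond changes have come, the transition state is early.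

Beyond the summit, the thing to look at is the state of the old ring bond and of the second contact between the alkene and C3. Computed here, 73% into the stretch of the path in which the bonds change, the electronic energy at B3LYP-D3(BJ)/def2-SVP in the gas phase stands at 7.5 kcal/mol above the complex of the two partners; C6-C3 is 2.16 Å long (bond order 0.69), C7-C2 is 1.51 Å long (0.94), C2-C3 is 1.96 Å long (0.15).

The remaining questions concern sequence. For the two bonds to the alkene, along the path C6-C3 lags behind C7-C2. For the carbonyl end against the ring bond, along the path C7-C2 changes before C2-C3. The forecast that C2-C3 would lengthen ahead of any bonding to the alkene therefore does not hold. The blind forecast that the path would run in two stages does not hold: along the path the bonds change in one stage. Regarding the ring bond and the contact at C3, the forecast that C2-C3 would change before C6-C3 along the path has the numbers leaning in its favour: beyond the summit they put C2-C3 ahead, though not by enough on every measure for a firm call.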